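At the reactant end of the path two separate molecules lie side by side, and every bond is still as drawn. One is `[CH:2]#[N+:7][NH-:4]`, a chain of three heavy atoms: the carbon C2 carries one hydrogen, the central nitrogen N7 bears the formal positive charge, and the terminal nitrogen N4 carries one hydrogen and the formal negative charge. The other is `CC(C)(C)OC(=O)[CH:8]=[CH2:5]`, an alkene whose methylene end is C5 and whose inner carbon C8 holds the tert-butyl ester group. The product is `CC(C)(C)OC(=O)[C@H:8]1[CH:2]=[N:7][NH:4][CH2:5]1`, a ring of five atoms in which C8 is joined to C2 and C5 is joined to N4. Reading the two sides against each other gives the list of changes. C2-C8 forms, and N4-C5 forms. C2-N7, drawn as a triple bond in the reactant, is a double bond in the product. C8-C5 drops to a single bond. The ester group stays on C8 throughout and takes no part in the bond changes as drawn. At the transition state the reacting atoms form a ring of five atoms, and the ester carbonyl group is s-cis to the reacting C8-C5 double bond.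

Three things are open. How high is the climb from the pair of molecules to the top of the path? Where along the path does that top lie? And do the two new bonds close together or one after the other?

An energy needs its convention, and a bond order its definition: what follows is electronic energy at B3LYP-D3(BJ)/def2-SVP in the gas phase wherever nothing else is named, with each barrier counted from the complex of the two partners; charges are IAO charges and bond orders are Wiberg bond orders in the IAO basis. With that settled the path can be followed from the reactant side, and the things to look at are the two gaps that must close, carbon to carbon and nitrogen to carbon. 24% into the stretch of the path in which the bonds change, the electronic energy at B3LYP-D3(BJ)/def2-SVP in the gas phase stands at 8.0 kcal/mol above the complex of the two partners; C2-C8 is 2.56 Å long (bond order 0.11), N4-C5 is 2.44 Å long (0.15).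

The next matter is the position of the top of the path itself. In the calculation, the transition state lies at 38% of the stretch of the path in which the bonds change. The height of that top is a barrier in electronic energy above the complex of the two partners at B3LYP-D3(BJ)/def2-SVP in the gas phase that comes to 9.3 kcal/mol. A single-point energy on the same geometries yields a barrier in electronic energy above the complex of the two partners at ωB97M-V/def2-TZVP//B3LYP-D3(BJ)/def2-SVP in the gas phase that comes to 9.6 kcal/mol.

Beyond the top, the same two contacts remain the quantities to watch, now on the product side, where the ring atoms C2, N7, N4, C5 and C8 are taking up their final connections. 77% into the stretch of the path in which the bonds change, the electronic energy at B3LYP-D3(BJ)/def2-SVP in the gas phase stands at 15.9 kcal/mol below the complex of the two partners; C2-C8 is 1.90 Å long (bond order 0.74), N4-C5 is 1.85 Å long (0.78).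

What remains is the question of sequence for the two new bonds, one made at the carbon end of the three-atom chain and one at its nitrogen end. The bond orders followed over the whole stretch settle it: along the path N4-C5 and C2-C8 change together.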